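`N#Cc1cccc([C:10]2=[CH:9][CH2:5][CH:8]=[CH:2][CH2:3]2)c1>>N#Cc1cccc(-[c:10]2[cH:9][cH:5][cH:8][cH:2][cH:3]2)c1.[H][H]`

`F[C:10]1=[CH:9][CH2:5][CH:8]=[CH:2][CH2:3]1>>F[c:10]1[cH:9][cH:5][cH:8][cH:2][cH:3]1.[H][H]`

As drawn, from left to right, either reaction is a loss of dihydrogen from a cyclohexa-1,4-diene to an arene.

Same in both reactions: a six-membered carbon ring, running C10, C9, C5, C8, C2, C3 and back to C10, drawn with double bonds at C9-C10 and C2-C8 and with two methylene carbons, C3 and C5, across the ring from each other. The hydrogens that react are H3 on C3 and H5 on C5. One bond forms, H5-H3, and two break, C3-H3 and H5-C5. Each methylene carbon keeps its other hydrogen. The ring of the product is a benzene ring. C5-C9, C5-C8, C10-C3 and C3-C2 gain double-bond character.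

The one group that differs stands on C10. The fluoro member has a fluorine atom there. The 3-cyanophenyl member has a benzene ring joined to C10, with its cyano group meta to that link. No bond to the group forms or breaks. C10 is next to C3, which gives up H3, and two bonds away from C5, which gives up H5. The cyano group sits further off, on the outer ring. Products: dihydrogen from both, fluorobenzene from the fluoro member, and from the 3-cyanophenyl member a biaryl with its two benzene rings joined at C10.

A gap is called only where it is larger than 1.0 kcal/mol; the two barriers have the same kind of zero: the reactant at its lowest located minimum; one set of geometries, from the gas phase, serves both media; the kind of energy and the level stay the same throughout: electronic energy, at B3LYP-D3(BJ)/def2-SVP.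

In the gas phase, the 3-cyanophenyl member has a barrier of 46.4 kcal/mol and the fluoro member one of 50.2 kcal/mol: the 3-cyanophenyl member has the lower barrier, by 3.8 kcal/mol.

For the 3-cyanophenyl member the barrier in a conductor-like polarizable continuum model of acetonitrile is 46.1 kcal/mol, for the fluoro member it is 50.0 kcal/mol; between the two lies a gap of 3.9 kcal/mol, the 3-cyanophenyl member being the lower.

The 3-cyanophenyl member's barrier moves by -0.3 kcal/mol from the gas phase to the conductor-like model of acetonitrile, the fluoro member's by -0.2 kcal/mol; the fluoro member's barrier less the 3-cyanophenyl member's makes a gap of +3.8 kcal/mol before the change and of +3.9 kcal/mol after, a move of 0.1 kcal/mol.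

Taking the counted pairs of the class together, 107 pairs of 71 reactions, barriers move by 0.3 kcal/mol in the median, gaps by 0.1 kcal/mol, each taken without its sign; in eight of ten pairs the gap moves by 0.2 kcal/mol at most; counted over the 45 pairs whose gap is called in the gas phase: the same order in the conductor-like model of acetonitrile in 44, the other order in none, too close to call in 1; this pair is among those counted.

If a further pair of this class is in question, what the gap is in the gas phase serves as the estimate in the conductor-like model of acetonitrile, and eight of ten stay within 0.2 kcal/mol of that; against a gap's 0.1 kcal/mol, a barrier's own median move is 0.3 kcal/mol: twice as much or more; how true the continuum model is lies outside these numbers.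

Worked on this pair: a move of 0.1 kcal/mol, within the allowance of 0.2 kcal/mol; the pair's order holds: the 3-cyanophenyl member has the lower barrier in the gas phase and in the conductor-like model of acetonitrile.

How often such an estimate holds was counted on some computed cases of the class; for further cases it may hold less often.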